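`CC[C:6]#[N+:2][O-:7].O=C1C=CC(=O)[CH:9]=[C:4]1Cl`

Look at one carbon, C4, and at what hangs on it: the chloro group, the methylthio group, the fluoro group or the bromo group. Those four choices make up the series, and you will follow them one question at a time.

Start with the chloro member as drawn: `CC[C:6]#[N+:2][O-:7].O=C1C=CC(=O)[CH:9]=[C:4]1Cl>>CC[C:6]1=[N:2][O:7][C@@H:9]2C(=O)C=CC(=O)[C@:4]12Cl`. What do you see on the left? There are two molecules. The small partner, `CC[C:6]#[N+:2][O-:7]`, is a chain of C6, N2 and O7, with an ethyl group on C6, a formal plus charge on N2 and a formal minus charge on O7. The other partner, `O=C1C=CC(=O)[CH:9]=[C:4]1Cl`, is a six-membered ring with two carbonyl groups and two carbon-carbon double bonds. One of those double bonds joins C4 and C9. C4 bears the chloro group, C9 bears a hydrogen, and each of the two has a carbonyl carbon as its neighbour in the ring.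

What has to happen to get to the right-hand side? Two bonds form, C6-C4 and O7-C9, and both belong to the same step. C4-C9 drops to a single bond. C6-N2 is drawn triple on the left and double on the right. The reacting atoms C6, N2, O7, C9 and C4 form a ring of five atoms at the transition state, and that ring stays in the product, fused to the old ring. The old ring's other carbon-carbon double bond is drawn the same on both sides. C4 ends up with four single bonds, one of them to the group that it carried from the start.

Now the other three reactants: `CS[C:4]1=[CH:9]C(=O)C=CC1=O`, `O=C1C=CC(=O)[C:4](F)=[CH:9]1` and `O=C1C=CC(=O)[C:4](Br)=[CH:9]1`. Find the varied group in each of them. It always stands on C4, directly on an atom that takes up a new bond, and C9 next to it keeps its hydrogen. The small partner is the same in all four reactions, and so is the ring of five atoms at the transition state. How do the members differ as drawn, then? They differ in the atom attached to C4. The chloro, fluoro and bromo members put a halogen there, and these three form one group. The methylthio member puts a sulfur there, with a methyl group behind it.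

That leaves two open questions. How high is the barrier in each member? And which other quantity changes from member to member along with it?

Take the barriers now. You need the convention for every energy that comes: unless something else is named, an energy here is an electronic energy at ωB97M-V/def2-TZVP on geometries from B3LYP-D3(BJ)/def2-SVP in the gas phase and a barrier is counted from the separated molecules. In rising order of the barrier in electronic energy above the separated molecules at ωB97M-V/def2-TZVP//B3LYP-D3(BJ)/def2-SVP in the gas phase: the bromo member, 8.6 kcal/mol, and the chloro member, 9.5 kcal/mol, about the same; the fluoro member, 10.9 kcal/mol, and the methylthio member, 11.8 kcal/mol, about the same. The spread is a range of 3.2 kcal/mol between the lowest and the highest value of the barrier in electronic energy above the separated molecules at ωB97M-V/def2-TZVP//B3LYP-D3(BJ)/def2-SVP in the gas phase in the series.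

Next, step inside the saddle point. Before you talk about bonds there, you need a measure for them: the bond orders are of Wiberg's kind, in the IAO basis, at B3LYP-D3(BJ)/def2-SVP. Where on the path does the saddle point stand? The transition state is early in all four members.

What are the distances between the reacting atoms at that point? Take the new bond at C4, C6-C4. In rising order of the length of C6-C4 at the transition state: the fluoro member, 2.08 Å; the chloro member, 2.12 Å, and the methylthio member, 2.12 Å, and the bromo member, 2.14 Å, about the same. Then turn to the new bond at C9, O7-C9. In rising order of the length of O7-C9 at the transition state: the methylthio member, 2.13 Å, and the bromo member, 2.14 Å, and the chloro member, 2.15 Å, about the same; the fluoro member, 2.20 Å.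

How far have the two new bonds come in bond order? Here you go through the halogens and the sulfur group side by side. The two forming bonds have made 34% of their change in bond order on average at the transition state of the chloro member, and the two forming bonds have made 34% of their change in bond order on average at the transition state of the bromo member. Likewise, the two forming bonds have made 34% of their change in bond order on average at the transition state of the fluoro member, and the two forming bonds have made 35% of their change in bond order on average at the transition state of the methylthio member.

How evenly do the two bonds share the change? The calculation assigns a synchronicity of 0.94 at the transition state of the chloro member and a synchronicity of 0.94 at the transition state of the methylthio member. The remaining two carry a synchronicity of 0.96 at the transition state of the bromo member and a synchronicity of 0.89 at the transition state of the fluoro member.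

One quantity is left, and it compares the two ends of the reaction, the separate molecules on the left and the product on the right. In rising order of the reaction energy in electronic energy between the separate, relaxed molecules of the two sides at ωB97M-V/def2-TZVP//B3LYP-D3(BJ)/def2-SVP in the gas phase: the bromo member, -39.9 kcal/mol; the chloro member, -38.8 kcal/mol, and the fluoro member, -38.5 kcal/mol, about the same; the methylthio member, -35.4 kcal/mol. Does the reaction energy go along with the barrier here? Among the four members, in every pair that differs in both, the lower barrier in electronic energy above the separated molecules at ωB97M-V/def2-TZVP//B3LYP-D3(BJ)/def2-SVP in the gas phase goes with the lower reaction energy between the separate, relaxed molecules of the two sides; in one further pair the barrier differs though the reaction energy does not.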